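In the reaction `CNC(O)/[N:8]=[CH:1]\C>>CNC(O)/[NH+:8]=[C-:1]\C`, a double bond joins the reacting atoms C1 and N8; C1 carries a methyl group and the hydrogen H1, and N8 carries one carbon substituent and no hydrogen. The steps classed with this one are steps that start from one molecule, taken from two public data sets and computed anew; they share one pattern of bonds with it: a hydrogen-nitrogen bond forms and a carbon-hydrogen bond breaks. The sorting looks at the changing bonds and at which of them share an atom, at nothing beyond in the molecule; the members hold up to 9 non-hydrogen atoms. The reactant is a neutral, open-chain imine with C1 as its imine carbon and N8 as its imine nitrogen. The carbon substituent on N8 bears a hydrogen, a hydroxyl group and a methylamino group, whose nitrogen carries one hydrogen and one methyl group. The reacting atoms are direct neighbours, and H1 passes from one to the other within the molecule: C1-H1 breaks and N8-H1 forms in the same step. At the saddle point, C1, N8 and H1 form a ring of three atoms. The product `C/[C-:1]=[NH+:8]\C(O)NC` has the new N8-H1 bond. N8 now bears the former H1 and a formal positive charge, while C1, bonded to the methyl group and N8 alone, bears a formal negative charge. These two charges sit on adjacent atoms, and the molecule as a whole carries none. Barriers from the minimum at the reactant end of the path, in electronic energy, in the gas phase, on geometries optimised at B3LYP-D3(BJ)/def2-SVP. This step's barrier is 80.9 kcal/mol at M06-2X/def2-TZVP and 80.3 kcal/mol at ωB97M-V/def2-TZVP: it moves by -0.6 kcal/mol. Eight of ten of the 223 steps of its class computed alike show a move between -2.5 kcal/mol and 0.0 kcal/mol, with a median of -1.2 kcal/mol: this step lies inside that span. The class's median move, -1.2 kcal/mol, is smaller than the allowance, so it is the allowance that counts; for a next step of this class computed alike, add the class's median to its barrier at M06-2X/def2-TZVP and allow 1.3 kcal/mol either way for the barrier at ωB97M-V/def2-TZVP: in the class itself that held for eight of ten or more of the steps. If nothing is added, this step's barrier at M06-2X/def2-TZVP is 0.6 kcal/mol off the one at ωB97M-V/def2-TZVP; adding the median gives 79.7 kcal/mol and leaves 0.6 kcal/mol: within the allowance. This step is itself among the 223 steps counted.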